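`C=[CH:11][CH:1]([OH:15])[NH:4][C:13](O)=[O:14]>>C=[CH:11][C:13](O)([OH:14])[NH:4][CH:1]=[O:15]` is the first reaction and `C[C:6]1=C[C:3](C)=[C:8](C)[C:10]1=O>>C[C:6]1=C[C:3]1(C)[C:8](C)=[C:10]=O` is the second reaction. How close do the barriers of the vinyl and hydrogen transfer in the open-chain carbamic acid and of the ring contraction of the trimethylcyclopentadienone lie to each other, in electronic energy at one end of the series and in free energy at the other?

The reactant of the first reaction, `C=[CH:11][CH:1]([OH:15])[NH:4][C:13](O)=[O:14]`, is an open-chain carbamic acid with four carbons, one nitrogen and three oxygens. Its nitrogen N4 carries one hydrogen and links two carbons. On one side stands C1, a saturated carbon with one hydrogen, the hydroxyl group made of O15 and H15, and a vinyl group attached through C11. On the other side stands C13, the carbon of the acid group, double-bonded to O14 and single-bonded to a further hydroxyl group whose atoms bear no label. Two bonds form and two break. C1-C11 breaks and C13-C11 forms: the vinyl group leaves C1 and ends on C13, on the other side of the nitrogen. O15-H15 breaks and O14-H15 forms: the hydrogen H15 passes from the hydroxyl oxygen to the carbonyl oxygen. C1-O15 rises to a double bond, and C13-O14 drops to a single bond. The product `C=[CH:11][C:13](O)([OH:14])[NH:4][CH:1]=[O:15]` is a formamide. C1 is now a formyl carbon with its hydrogen and the carbonyl oxygen O15, while C13 has become a saturated carbon that holds two hydroxyl groups, the vinyl group and N4. One carbonyl group stands on each side of the arrow, and its place has moved from C13 to C1. At the transition state six of the seven named atoms form a ring, and a bond that changes only in its computed order lies outside it.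

The reactant of the second reaction, `C[C:6]1=C[C:3](C)=[C:8](C)[C:10]1=O`, is a cyclopentadienone with eight carbons and one oxygen. It is a ring of five carbons that contains the carbonyl carbon C10 and two double bonds, with methyl groups on C6, C3 and C8. The unlabelled ring carbon between C6 and C3 carries the one hydrogen that belongs to no methyl group. One bond forms and one breaks. C10-C6 breaks, which opens the five-membered ring beside the carbonyl group. C6-C3 forms, which closes a ring of three carbons out of C6, the unlabelled carbon and C3. C10-C8 rises to a double bond, and C8-C3 drops to a single bond. The product `C[C:6]1=C[C:3]1(C)[C:8](C)=[C:10]=O` is a cyclopropene whose saturated carbon C3 bears a methyl group and a ketene unit, in which C8 is double-bonded to C10 and C10 to oxygen. At the transition state the reacting atoms C6, C3, C8 and C10 form a ring of four atoms.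

Read off the drawings, both reactions are rearrangements within one skeleton. In each, one carbon-carbon bond is given up and another is made, and in each a carbonyl carbon takes part. The differences are many. One molecule is a chain with nitrogen and three oxygens, and three of its hydrogens sit on these atoms. The other is a carbocycle in which every hydrogen sits on carbon, on both sides of the arrow. One keeps its chain and exchanges the roles of two carbons, the other trades a five-membered ring for a three-membered one and gains a cumulated pair of double bonds. As to the atoms involved, in the first reaction a hydrogen is among the atoms whose bonds form or break, in the second reaction none is; both start from one molecule and end as one.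

The level is ωB97M-V/def2-TZVP on geometries from B3LYP-D3(BJ)/def2-SVP in the gas phase throughout; each barrier is counted from the minimum at the reactant end of the path. Zero-point and thermal terms come from a frequency calculation at B3LYP-D3(BJ)/def2-SVP, at 298.15 K. The barrier of the first reaction, kind by kind, in kcal/mol: 82.9 (electronic energy), 79.7 (with zero-point energy), 79.1 (enthalpy), 81.1 (free energy, harmonic, 1 atm), 80.7 (free energy, low modes after Grimme, 1 M). From electronic energy to free energy, the second reaction's barrier in kcal/mol reads 83.6 (electronic energy), 80.6 (zero-point energy added), 80.9 (enthalpy), 80.3 (free energy, harmonic, 1 atm), 80.3 (free energy, low modes after Grimme, 1 M). From 1 atm to 1 M neither free-energy barrier moves: in each reaction one species becomes one saddle point. Apart from the standard state, the last step moves the first reaction's barrier by -0.4 and the second's by 0.0 kcal/mol: the low modes' treatment after Grimme.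

For the vinyl and hydrogen transfer and the ring contraction, the two barriers lie within 1.0 kcal/mol of each other at both ends of the series, in electronic energy and in free energy (low modes after Grimme, 1 M). With H15 passing between two oxygens in one case and carbon atoms alone shifting in the other, adding zero-point energy moves the first reaction's barrier by -3.2 and the second's by -3.0 kcal/mol: about the same step in both. Counted off the drawings, the carbamic acid has seven bonds to hydrogen and the cyclopentadienone ten; above 2,500 cm-1 the first reaction has seven modes in the reactant and six at the saddle point, the second ten and ten; in both the first count equals the number of bonds to hydrogen atoms. O15-H15 breaks and O14-H15 forms in the carbamic acid, and of the two zero-point steps the modes above 2,500 cm-1 give -5.7 in the first reaction and -0.2 kcal/mol in the second, 5.5 kcal/mol apart, the lower in the first reaction; all other modes together give +2.5 in the first and -2.8 kcal/mol in the second. Beyond the two drawings, in 79 of 100 pairs of this kind the zero-point step is the lower where a hydrogen is among the atoms whose bonds form or break; in this pair the two steps are about the same. Hydrogen H15 goes from O15 to O14, and among the 445 reactions from one molecule, where a hydrogen goes from oxygen to oxygen, the zero-point step has a median of -3.3 and its first and last tenth at -4.4 and -1.8 kcal/mol: the first reaction's, -3.2 kcal/mol, lies between these two tenths. The ring contraction has C6, C3, C8 and C10 as its reacting atoms, and the second reaction's zero-point step, -3.0 kcal/mol, lies between the first and the last tenth of the 2,894 reactions from one molecule with no hydrogen among the atoms whose bonds form or break, whose changing bonds close a ring of four: median -1.9, first and last tenth -3.3 and -0.8 kcal/mol.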